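`[CH:6]#[N+:8][CH2-:5].COC(OC)[C:1](C)=[CH2:3]`

Two carbon-carbon bonds have to be made, C6-C3 and C5-C1, in this reaction: `[CH:6]#[N+:8][CH2-:5].COC(OC)[C:1](C)=[CH2:3]>>COC(OC)[C@@:1]1(C)[CH2:5][N:8]=[CH:6][CH2:3]1`. In the same step C3-C1 drops to a single bond. No atom leaves: everything in the two partners on the left stands in the one molecule on the right.

The step drawn here, read from left to right, is a 1,3-dipolar cycloaddition of a nitrile ylide to an alkene.

Go through the left partner, `[CH:6]#[N+:8][CH2-:5]`, atom by atom. It is a chain of three heavy atoms. C6 is the carbon at one end, with one hydrogen on it and a triple bond to N8. N8 in the middle carries the formal plus charge. C5 is the methylene end, with the formal minus charge.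

The right partner, `[CH2:3]=[C:1](C)C(OC)OC`, has a terminal methylene, C3, joined by a double bond to C1. C1 also holds a methyl group and a carbon bearing two methoxy groups. C3 is therefore the plain end of the alkene and C1 the substituted end.

The drawing pairs the atoms off: C6 goes to C3, and C5 goes to C1. The molecule on the right holds a ring of five atoms, four carbons and one nitrogen. In it C6 keeps its hydrogen and has a double bond to N8, and C1 is bonded to four carbons.

Three things are open: where the transition state stands on this path, how high it is, and how far the new bonds have come there.

Unless the sentence names something else, read every energy as electronic energy at B3LYP-D3(BJ)/def2-SVP in the gas phase and every barrier as measured from the complex of the two partners. The bond orders are of Wiberg's kind, in the IAO basis and the charges are IAO charges.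

Take the pairs C6 and C3, C5 and C1: at 4% of the stretch of the path in which the bonds change, the electronic energy at B3LYP-D3(BJ)/def2-SVP in the gas phase is 5.5 kcal/mol above the complex of the two partners, with C6-C3 at 2.75 Å (bond order 0.07), C5-C1 at 2.82 Å (0.05).

Where does the transition state lie? The transition state lies at 35% of the stretch of the path in which the bonds change.

How high is that point? The calculation gives a 9.9 kcal/mol barrier above the complex of the two partners, in electronic energy at B3LYP-D3(BJ)/def2-SVP in the gas phase. Beside it stands an 11.5 kcal/mol barrier above the complex of the two partners, in electronic energy at ωB97M-V/def2-TZVP//B3LYP-D3(BJ)/def2-SVP in the gas phase.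

Is this transition state early or late? Early or late is judged here by the bond orders: on average the two forming bonds have come 25% of their way at the transition state (early under 40%, late over 60%), which makes it early; the place on the way, in per cent of the stretch, is a second measure.

The path runs in one stage.

Back to the same pairs, C6 with C3 and C5 with C1: at 100% of the stretch of the path in which the bonds change, the electronic energy at B3LYP-D3(BJ)/def2-SVP in the gas phase is 52.4 kcal/mol below the complex of the two partners, with C6-C3 at 1.60 Å (bond order 0.97), C5-C1 at 1.75 Å (0.90).

The path goes on beyond the point at 100% of that stretch: the energy there is still 12.1 kcal/mol above the minimum at the product end of the path.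

The calculation ends on a -64.5 kcal/mol reaction energy between the minima at the two ends of the path, in electronic energy at B3LYP-D3(BJ)/def2-SVP in the gas phase. With the geometries unchanged, a better level, ωB97M-V/def2-TZVP, gives this step a reaction energy of -71.7 kcal/mol.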